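On seeing the two structures, the forecaster thought of a ring closure in which the nitroso group serves as the two-atom partner of a conjugated diene. The drawn molecules are `[CH2:9]=[CH:2]/[CH:8]=[CH:6]/C(C)=O` and `C[N:5]=[O:4]`, and the product `CC(=O)[C@H:6]1[CH:8]=[CH:2][CH2:9][O:4][N:5]1C` is a six-membered ring with nitrogen and oxygen side by side. C6-N5 forms and C9-O4 forms. C6-C8 drops to a single bond, C2-C9 drops to a single bond, N5-O4 drops to a single bond, and C8-C2 rises to a double bond. The acetyl group stands on C6, the carbon that becomes bonded to nitrogen, whereas C9 is a methylene end.

The forecaster reasoned that the acetyl group draws electron density out of the diene and makes it a poor donor. It thought that the nitroso unit is itself electron-poor, so that the pair would be strongly activated in neither direction. The barrier was therefore expected to lie above that of a plain diene with the same partner. The forecaster argued that it should nonetheless stay limited, since the nitroso pi bond was thought to be weak and the ring closure should release much energy. On the two new bonds, the forecaster judged nitrogen to be the more nucleophilic end of the nitroso unit. It reasoned, mistakenly, that C6 would be the carbon most willing to accept it, whereas the acetyl group makes the far carbon, C9, the more electrophilic end of the diene. The carbon-nitrogen contact was thus expected to be the shorter of the two at the saddle point, and the carbon-oxygen contact should be the longer one. The forecaster concluded that a strongly energy-releasing step with two long forming bonds should have a transition state that looks like the separated reactants.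

For the calculation the two molecules need names: partner A is `[CH2:9]=[CH:2]/[CH:8]=[CH:6]/C(C)=O`, which bears C2, C6, C8 and C9, and partner B is `C[N:5]=[O:4]`, which bears O4 and N5. The reacting atoms form a ring of six at the transition state, in the exo arrangement, with the acetyl carbonyl group s-trans to the reacting double bond beside it, and the path runs in one stage. The geometry comes before any energy. The optimised saddle point has C6-N5 measuring 2.02 Å at the transition state. On that contact, the forecast of 2.12 Å for C6-N5 was 0.10 Å too long, which counts as a hit. The carbon-oxygen contact is the other question, and the same structure shows C9-O4 measuring 2.01 Å. The forecast of 2.30 Å for C9-O4 was 0.29 Å too long. For reference, the finished ring has C6-N5 measuring 1.46 Å at the product end of the path and C9-O4 measuring 1.42 Å.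

The energies require a convention, stated once: energies are given in electronic energy with zero-point energy at ωB97M-V/def2-TZVP//B3LYP-D3(BJ)/def2-SVP in the gas phase, unless something else is named, and a barrier is counted from the separated molecules. The cost of reaching the saddle point can be split between the two molecules, and here the 27.7 kcal/mol of electronic energy to distort partner A, the 4.2 kcal/mol of electronic energy to distort partner B and the electronic interaction energy of -20.6 kcal/mol between them add up to the barrier of 11.3 kcal/mol in electronic energy above the separated molecules at B3LYP-D3(BJ)/def2-SVP in the gas phase. The choice of functional and basis set also bears on the number: keeping the structures of the saddle point and of the minima on both sides as B3LYP-D3(BJ)/def2-SVP gave them, the barrier in electronic energy with zero-point energy above the separated molecules in the gas phase is 13.9 kcal/mol at B3LYP-D3(BJ)/def2-SVP, 18.1 kcal/mol at B3LYP-D3(BJ)/def2-TZVP, 16.0 kcal/mol at PBE0-D3(BJ)/def2-TZVP, 21.6 kcal/mol at ωB97X-D/6-311+G(d,p) and 22.9 kcal/mol at ωB97M-V/def2-TZVP. With respect to the height of the barrier, the blind forecast of 16.0 kcal/mol for the barrier in electronic energy with zero-point energy above the separated molecules at ωB97M-V/def2-TZVP//B3LYP-D3(BJ)/def2-SVP in the gas phase was 6.9 kcal/mol too low. The continuum models were tried as well. In the toluene case, going from the gas phase to the SMD (solvation model based on density) continuum model of toluene at B3LYP-D3(BJ)/def2-SVP, in electronic energy, moves the barrier, counted from the separated molecules, by 0.6 kcal/mol, which counts as about the same, and in the acetonitrile case, going from the gas phase to the SMD (solvation model based on density) continuum model of acetonitrile at B3LYP-D3(BJ)/def2-SVP, in electronic energy, moves the barrier, counted from the separated molecules, by 0.5 kcal/mol, which counts as about the same. Across the whole step the calculation finds a -27.1 kcal/mol reaction energy in electronic energy with zero-point energy between the separate, relaxed molecules of the two sides at ωB97M-V/def2-TZVP//B3LYP-D3(BJ)/def2-SVP in the gas phase.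

What remains is how far the bonds have come at the saddle point, which again calls for a definition: by bond order is meant the Wiberg bond order in the IAO basis, by charge the IAO charge, at B3LYP-D3(BJ)/def2-SVP. By this count, C6-N5 has made 44% of its change in bond order at the transition state, and C9-O4 has made 43% of its change in bond order. The carbon skeleton of partner A shows a bond order of 1.34 for C6-C8, a bond order of 1.48 for C8-C2 and a bond order of 1.39 for C2-C9, while partner B retains a bond order of 1.45 for N5-O4. The evenness of all six changes is expressed as a synchronicity of 0.98 at the transition state. As to where on the path the saddle point lies, the blind forecast that the transition state would be early does not hold: the saddle point is central.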